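`CC(C)(C)/[CH:2]=[CH:3]\[CH2:8][O:9][CH:7]=[CH2:5]`

One bond has to be made, C5-C2, and one has to be broken, O9-C8. The reactant `[CH2:5]=[CH:7][O:9][CH2:8]/[CH:3]=[CH:2]\C(C)(C)C` holds both ends in one chain: the vinyl end C5 is joined through C7 and O9 to the methylene C8, and C8 through C3 to C2, the carbon that bears the tert-butyl group. The product is `C=C[C@@H](CC=O)C(C)(C)C`.

What happens to the bonds between these two? As drawn, C7-O9 rises to a double bond and gives the aldehyde, and C8-C3 rises to a double bond and gives the terminal alkene. C5-C7 drops to a single bond, and C3-C2 drops to a single bond.

Which shape does the saddle point take? The reacting atoms C2, C3, C8, O9, C7 and C5 form a ring of six atoms there, and the optimised structure is a chair. It was located at B3LYP-D3(BJ)/def2-SVP, as were the minima on both sides; every other level is a single point on those geometries.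

How high is the barrier, and what does each level make of it? A convention comes in here: unless something else is named, an energy here is an electronic energy at B3LYP-D3(BJ)/def2-SVP in the gas phase, and a barrier is counted from the reactant at its lowest located minimum. For this rearrangement, with the saddle point and the minima on both sides kept as optimised at B3LYP-D3(BJ)/def2-SVP, the barrier in electronic energy above the reactant at its lowest located minimum in the gas phase comes to 29.3 kcal/mol at B3LYP-D3(BJ)/def2-SVP, 34.1 kcal/mol at B3LYP/def2-SVP, 27.4 kcal/mol at B3LYP-D3(BJ)/6-31G(d), 32.5 kcal/mol at PBE0-D3(BJ)/def2-SVP, 34.2 kcal/mol at ωB97X-D/6-311+G(d,p) and 35.3 kcal/mol at ωB97X-D/def2-TZVP.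

What does the dispersion term do at the geometry's own level? In the calculation, at B3LYP-D3(BJ)/def2-SVP, in electronic energy, the D3(BJ) dispersion term lowers the barrier, counted from the reactant at its lowest located minimum, by 4.8 kcal/mol.

How does the energy of the product compare with that of the reactant? The geometry's own level gives a reaction energy of -16.9 kcal/mol in electronic energy between the separate, relaxed molecules of the two sides at B3LYP-D3(BJ)/def2-SVP in the gas phase. The variant free of the dispersion term yields a reaction energy of -14.4 kcal/mol in electronic energy between the separate, relaxed molecules of the two sides at B3LYP/def2-SVP//B3LYP-D3(BJ)/def2-SVP in the gas phase. The other basis set with the same functional leads to a reaction energy of -17.8 kcal/mol in electronic energy between the separate, relaxed molecules of the two sides at B3LYP-D3(BJ)/6-31G(d)//B3LYP-D3(BJ)/def2-SVP in the gas phase. Next stands a reaction energy of -18.1 kcal/mol in electronic energy between the separate, relaxed molecules of the two sides at PBE0-D3(BJ)/def2-SVP//B3LYP-D3(BJ)/def2-SVP in the gas phase. The two remaining levels furnish a reaction energy of -19.9 kcal/mol in electronic energy between the separate, relaxed molecules of the two sides at ωB97X-D/6-311+G(d,p)//B3LYP-D3(BJ)/def2-SVP in the gas phase and a reaction energy of -18.5 kcal/mol in electronic energy between the separate, relaxed molecules of the two sides at ωB97X-D/def2-TZVP//B3LYP-D3(BJ)/def2-SVP in the gas phase.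

Now the shifts of the barrier against the geometry's own level, in the same order. To begin, in electronic energy in the gas phase, the change from B3LYP-D3(BJ)/def2-SVP to B3LYP-D3(BJ)/6-31G(d)//B3LYP-D3(BJ)/def2-SVP lowers the barrier, counted from the reactant at its lowest located minimum, by 1.9 kcal/mol. Then, in electronic energy in the gas phase, the change from B3LYP-D3(BJ)/def2-SVP to PBE0-D3(BJ)/def2-SVP//B3LYP-D3(BJ)/def2-SVP raises the barrier, counted from the reactant at its lowest located minimum, by 3.2 kcal/mol. Further, in electronic energy in the gas phase, the change from B3LYP-D3(BJ)/def2-SVP to ωB97X-D/6-311+G(d,p)//B3LYP-D3(BJ)/def2-SVP raises the barrier, counted from the reactant at its lowest located minimum, by 4.9 kcal/mol. Finally, in electronic energy in the gas phase, the change from B3LYP-D3(BJ)/def2-SVP to ωB97X-D/def2-TZVP//B3LYP-D3(BJ)/def2-SVP raises the barrier, counted from the reactant at its lowest located minimum, by 6.0 kcal/mol.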